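The forecaster had the two structures, the bonds that change, the level and the medium in front of it, and no number from the calculation. The step on the page is `COC(=O)[C:9](C(C)=O)=[N+:5]=[N-:1].COC(=O)OC[C:7]#[CH:6]>>COC(=O)OC[C:7]1=[CH:6][N:1]=[N:5][C@@:9]1(C(C)=O)C(=O)OC`.

As drawn, from left to right, this step is a 1,3-dipolar cycloaddition of a diazo compound to an alkyne.

Partner A is `COC(=O)[C:9](=[N+:5]=[N-:1])C(C)=O`, which bears N1, N5 and C9, and partner B is `[CH:6]#[C:7]COC(=O)OC`, which bears C6 and C7.

Reading the drawing the way a synthetic chemist does, C9 carries the ester group and the acetyl group and is joined to the N5-N1 unit. C7 is the inner alkyne carbon and carries the methylene that links to the carbonate, while C6 is the terminal alkyne carbon with its hydrogen. Two bonds form, C9-C7 and N1-C6, and a five-membered ring closes. In the drawn product C9 is a ring carbon bonded to N5 and C7 as well as to both carbonyl groups, C9-N5 is single, and C7-C6 and N5-N1 are both double.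

The forecaster reasoned that the ester and acetyl groups on C9 would stabilise partner A and make that carbon a poor nucleophile. It reasoned that the main orbital pairing would be the low-lying empty orbital of partner A with the filled orbital of partner B. It judged that partner B would be an unactivated alkyne and a mediocre electronic match. The forecaster inferred a figure for the barrier from that poor match. The forecaster reasoned that N1 would be the most electrophilic atom of partner A and that C6 would be the most nucleophilic alkyne carbon. That pairing should give the tighter of the two contacts. The contact from C9 to C7 should stay the looser one at a disubstituted carbon. The forecaster expected both distances to stay beyond bonding range and the alkyne to bend only a little. The forecaster concluded that the transition state would be central.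

Now for the energy. The setting, unless another is named: electronic energy, B3LYP-D3(BJ)/def2-TZVP//B3LYP-D3(BJ)/def2-SVP, the gas phase, with a barrier measured from the separated molecules. For the height of the climb, one set of structures, the saddle point and the minima on both sides as optimised at B3LYP-D3(BJ)/def2-SVP, gives a barrier in electronic energy above the separated molecules in the gas phase of 15.0 kcal/mol at B3LYP-D3(BJ)/def2-SVP, 24.5 kcal/mol at B3LYP/6-31G(d), 14.0 kcal/mol at B3LYP-D3(BJ)/6-31G(d), 20.1 kcal/mol at PBE0-D3(BJ)/def2-TZVP and 21.1 kcal/mol at B3LYP-D3(BJ)/def2-TZVP. The blind forecast of 21.0 kcal/mol for the barrier in electronic energy above the separated molecules at B3LYP-D3(BJ)/def2-TZVP//B3LYP-D3(BJ)/def2-SVP in the gas phase was 0.1 kcal/mol too low, which counts as a hit.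

On what it costs to reach the saddle point, the 28.5 kcal/mol of electronic energy to distort partner A, the 11.8 kcal/mol of electronic energy to distort partner B and the electronic interaction energy of -25.3 kcal/mol between them add up to the barrier of 15.0 kcal/mol in electronic energy above the separated molecules at B3LYP-D3(BJ)/def2-SVP in the gas phase. Beyond the saddle point lies the product, with a -36.0 kcal/mol reaction energy between the separate, relaxed molecules of the two sides, in electronic energy at B3LYP-D3(BJ)/def2-TZVP//B3LYP-D3(BJ)/def2-SVP in the gas phase. Along the way, the path has a single stage.

Back at the saddle point, take the new carbon-carbon bond: the optimised structure has C9-C7 measuring 2.27 Å at the transition state, and the forecast of 2.35 Å for C9-C7 was 0.08 Å too long, which counts as a hit. The finished ring has C9-C7 measuring 1.50 Å at the product end of the path. For the new nitrogen-carbon bond, the saddle point has N1-C6 measuring 2.11 Å at the transition state. The forecast of 2.20 Å for N1-C6 was 0.09 Å too long, which counts as a hit. The finished ring has N1-C6 measuring 1.42 Å at the product end of the path.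

How far have the bonds come at the saddle point? By bond order is meant the Wiberg bond order in the IAO basis, by charge the IAO charge, at B3LYP-D3(BJ)/def2-SVP. The calculation has a C9-C7 bond order of 0.28 at the transition state and an N1-C6 bond order of 0.35. Among the bonds already present in the partners, the saddle point has a C9-N5 bond order of 1.21, a C7-C6 bond order of 2.48 and an N5-N1 bond order of 2.27. Put as progress, C9-C7 has made 28% of its change in bond order, and N1-C6 has made 32% of its change in bond order. N1-C6 and C9-C7 are about equally far along at the transition state. On average the two forming bonds stand at 30% of their change in bond order at the transition state. The blind forecast that the transition state would be central does not hold: the transition state is early. On the same geometries the more reliable ωB97M-V/def2-TZVP gives this step a barrier of 22.8 kcal/mol and a reaction energy of -44.5 kcal/mol.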